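Start with what you can read off the drawing, the groups on and next to the reacting atoms: `[CH:9]#[N+:4][NH-:8].CC(=O)O[CH:3]=[CH2:2]>>CC(=O)O[C@@H:3]1[CH:9]=[N:4][NH:8][CH2:2]1`. As drawn, from left to right, this step is a 1,3-dipolar cycloaddition of a nitrile imine to an alkene.

What is the first molecule? It is `[CH:9]#[N+:4][NH-:8]`, the nitrile imine, and its backbone is the chain C9, N4, N8. C9 bears one hydrogen, N8 bears one hydrogen, and N4, in the middle, bears no group at all. You see a formal positive charge on N4 and a formal negative charge on N8. A triple bond joins C9 to N4, and a single bond joins N4 to N8.

And the second molecule? That is `[CH2:2]=[CH:3]OC(C)=O`, vinyl acetate. Its double bond runs between C3 and C2. C2 is a methylene end, with two hydrogens and no other group. C3 bears one hydrogen and the acetate group, whose ester oxygen sits directly on C3, with the carbonyl carbon next to that oxygen.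

Which atoms meet? Read across the arrow. C9-C3 forms, joining the carbon end of the nitrile imine to the carbon that bears the acetate group. N8-C2 forms, joining the nitrogen end to the methylene end. What becomes of the multiple bonds? C9-N4 drops to a double bond, and C3-C2 drops to a single bond.

What is new in `CC(=O)O[C@@H:3]1[CH:9]=[N:4][NH:8][CH2:2]1` is a five-membered ring of C3, C9, N4, N8 and C2, with the acetate group still on C3, the hydrogen still on N8, and no formal charge on N4 or N8.

The geometries come from B3LYP-D3(BJ)/def2-SVP; the barriers, electronic energies in the gas phase, count from the separated molecules. This step's barrier reads 6.7 kcal/mol at B3LYP-D3(BJ)/def2-SVP and 9.7 kcal/mol at B3LYP-D3(BJ)/def2-TZVP, a move by +3.0 kcal/mol. Eight of ten of the 173 steps of its class computed alike show a move between +2.1 kcal/mol and +3.9 kcal/mol, with a median of +2.6 kcal/mol: this step lies inside that span. For a next step of this class computed alike: add the class's median to the barrier at B3LYP-D3(BJ)/def2-SVP and allow for 1.3 kcal/mol: so near the sum came to the barrier at B3LYP-D3(BJ)/def2-TZVP in eight of ten or more of these steps. This step's own sum, 9.3 kcal/mol, misses its barrier at B3LYP-D3(BJ)/def2-TZVP by 0.4 kcal/mol: within the allowance.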